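Look at the reactant, `N[CH:8]([O:6][CH2:2][CH3:3])[NH2:7]`, and read it group by group. C8 carries three heteroatoms: the nitrogen of an unlabelled amino group, the amino nitrogen N7, which bears H7 among its hydrogens, and the oxygen O6. O6 links C8 to an ethyl group, with C2 as its methylene carbon and C3 as its methyl carbon.

What becomes of all this? Here is the step as drawn: `N[CH:8]([O:6][CH2:2][CH3:3])[NH2:7]>>[H]/[N:7]=[CH:8]/N.[O:6]=[CH2:2].[CH4:3]`. One molecule goes in and three come out: `[H]/[N:7]=[CH:8]/N`, `[CH2:2]=[O:6]` and `[CH4:3]`. Now follow H7. It leaves N7 and ends up on C3, so C3-H7 forms and N7-H7 breaks. C8-O6 breaks, and so does C2-C3. C8-N7 rises to a double bond, and C2-O6 rises to a double bond. At the saddle point the reacting atoms form a ring of six atoms: H7, N7, C8, O6, C2 and C3.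

Two questions are open for you now. How high is this saddle point above the reactant end of the path? And how far does that number differ from level to level?

The saddle point and the minima on both sides were optimised at B3LYP-D3(BJ)/def2-SVP in the gas phase. Every other level here is a single point on those geometries. The level is B3LYP-D3(BJ)/def2-SVP in the gas phase and the energies are given in electronic energy, unless something else is named; a barrier is counted from the minimum at the reactant end of the path.

So how high is it? The calculation finds a barrier in electronic energy above the minimum at the reactant end of the path at B3LYP-D3(BJ)/def2-SVP in the gas phase that comes to 63.1 kcal/mol. Beside it stands a reaction energy in electronic energy between the minima at the two ends of the path at B3LYP-D3(BJ)/def2-SVP in the gas phase that comes to 13.9 kcal/mol.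

Now keep the geometries and change the level. Next in line is B3LYP/def2-SVP, with the same basis set and the dispersion term taken off. This single point gives a barrier in electronic energy above the minimum at the reactant end of the path at B3LYP/def2-SVP//B3LYP-D3(BJ)/def2-SVP in the gas phase that comes to 64.6 kcal/mol. Beside that barrier you have a reaction energy in electronic energy between the minima at the two ends of the path at B3LYP/def2-SVP//B3LYP-D3(BJ)/def2-SVP in the gas phase that comes to 11.3 kcal/mol. What does the dispersion term do to the barrier? At B3LYP-D3(BJ)/def2-SVP, in electronic energy, the D3(BJ) dispersion term lowers the barrier, counted from the minimum at the reactant end of the path, by 1.4 kcal/mol.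

Then comes M06-2X/def2-TZVP, a change of both functional and basis set. What barrier do you get from it? The computed answer is a barrier in electronic energy above the minimum at the reactant end of the path at M06-2X/def2-TZVP//B3LYP-D3(BJ)/def2-SVP in the gas phase that comes to 71.9 kcal/mol. Its companion is a reaction energy in electronic energy between the minima at the two ends of the path at M06-2X/def2-TZVP//B3LYP-D3(BJ)/def2-SVP in the gas phase that comes to 19.1 kcal/mol. And the shift against the geometry's own level? In electronic energy in the gas phase, the change from B3LYP-D3(BJ)/def2-SVP to M06-2X/def2-TZVP//B3LYP-D3(BJ)/def2-SVP raises the barrier, counted from the minimum at the reactant end of the path, by 8.8 kcal/mol.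

The final single point takes another functional on the basis set you just met. Here the calculation yields a barrier in electronic energy above the minimum at the reactant end of the path at ωB97M-V/def2-TZVP//B3LYP-D3(BJ)/def2-SVP in the gas phase that comes to 70.4 kcal/mol. With it goes a reaction energy in electronic energy between the minima at the two ends of the path at ωB97M-V/def2-TZVP//B3LYP-D3(BJ)/def2-SVP in the gas phase that comes to 16.5 kcal/mol. And the shift once more? In electronic energy in the gas phase, the change from B3LYP-D3(BJ)/def2-SVP to ωB97M-V/def2-TZVP//B3LYP-D3(BJ)/def2-SVP raises the barrier, counted from the minimum at the reactant end of the path, by 7.3 kcal/mol.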